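Two diazo compounds meet the same alkyne. As drawn, `CN(C)C(=O)[CH:5]=[N+:6]=[N-:7].COC(=O)C[C:1]#[CH:4]>>COC(=O)C[C:1]1=[CH:4][C@@H:5](C(=O)N(C)C)[N:6]=[N:7]1` puts a hydrogen and a dimethylcarbamoyl group on the diazo carbon C5. The other diazo compound, `[CH2:5]=[N+:6]=[N-:7]`, has two hydrogens on C5 and gives the hydrogen member. N6 stands between C5 and the end nitrogen N7. The alkyne `[CH:4]#[C:1]CC(=O)OC` has a hydrogen on its end carbon C4, and its inner carbon C1 bears a methylene group that leads to the methyl ester. C5-C4 forms and N7-C1 forms, closing a ring of five atoms. What varies is the group on C5, an atom that gains a bond.

What should that group do? The forecaster reasoned that the ester behind its methylene would hardly polarize the triple bond. It judged that donation from the occupied orbital of the diazo compound into the empty orbital of the alkyne should govern the step. A bare hydrogen on C5 was thought to leave the strongest donor. A carbonyl group there was expected to lower the donor orbital and to stabilize the dipole. The forecaster reasoned that this conjugation would have to be given up as C5 became tetrahedral. The forecaster thought that the lone pair of the amide nitrogen should temper the penalty. The forecaster expected the hydrogen member to have the lower barrier and guessed a size for the gap.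

What follows is electronic energy at ωB97M-V/def2-TZVP on geometries from B3LYP-D3(BJ)/def2-SVP in the gas phase, with each barrier counted from the separated molecules, wherever nothing else is named. The blind forecast that the hydrogen member would have the lower barrier holds: the barrier in electronic energy above the separated molecules at ωB97M-V/def2-TZVP//B3LYP-D3(BJ)/def2-SVP in the gas phase for the dimethylcarbamoyl member, 17.8 kcal/mol, is higher than that for the hydrogen member, 16.1 kcal/mol.

Now the size of the difference. The barrier in electronic energy above the separated molecules at ωB97M-V/def2-TZVP//B3LYP-D3(BJ)/def2-SVP in the gas phase of the dimethylcarbamoyl member lies 1.7 kcal/mol above that of the hydrogen member. The blind forecast of 3.0 kcal/mol for the gap by which the hydrogen member would lie below the other, both barriers taken in electronic energy above the separated molecules at ωB97M-V/def2-TZVP//B3LYP-D3(BJ)/def2-SVP in the gas phase, came out 1.3 kcal/mol too large, which counts as a hit.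

With the barriers settled, the structures at the saddle point come next. Charges are IAO charges and bond orders are Wiberg bond orders in the IAO basis, at B3LYP-D3(BJ)/def2-SVP. The transition state is early in both members. The group stands on C5. The bond to ask about next is C5-C4, the one that C5 itself makes. C5-C4 at the transition state of the dimethylcarbamoyl member, 2.19 Å, is shorter than that bond at the transition state of the hydrogen member, 2.23 Å. The other new bond lies across the ring, between the end nitrogen N7 and the inner alkyne carbon C1. N7-C1 at the transition state of the hydrogen member, 2.39 Å, is longer than that bond at the transition state of the dimethylcarbamoyl member, 2.29 Å.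

What charge sits on the carbon that carries the group? The charge on C5 at the transition state of the dimethylcarbamoyl member, -0.16 e, is more positive than that at the transition state of the hydrogen member, -0.29 e. Turning to the alkyne carbons and the end nitrogen, the two members are about the same in the charge on N7, the charge on C4 and the charge on C1, all at the transition state.

The step ends at the closed ring, with both new bonds in place. The reaction energy in electronic energy between the separate, relaxed molecules of the two sides at ωB97M-V/def2-TZVP//B3LYP-D3(BJ)/def2-SVP in the gas phase for the dimethylcarbamoyl member, -53.1 kcal/mol, is higher than that for the hydrogen member, -59.7 kcal/mol.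

A second comparison of the two barriers remains. The barrier in electronic energy above the separated molecules at B3LYP-D3(BJ)/def2-SVP in the gas phase for the hydrogen member, 13.0 kcal/mol, is higher than that for the dimethylcarbamoyl member, 11.9 kcal/mol.

Does the N7-C1 distance at the transition state go along with the barrier?

In this pair the lower barrier in electronic energy above the separated molecules at ωB97M-V/def2-TZVP//B3LYP-D3(BJ)/def2-SVP in the gas phase goes with the longer N7-C1 distance at the transition state.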